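Exam question: in the step `Fc1c(F)c(F)c(-[c:4]2nc[cH:9][n:3][n:5]2)c(F)c1F.C1CC1[C:8]#[CH:7]>>Fc1c(F)c(F)c(-[c:4]2nc[cH:9][cH:7][c:8]2C2CC2)c(F)c1F.[N:3]#[N:5]`, which bonds change, in what sequence, and over what barrier?

At the reactant end of the path stand the triazine `Fc1c(F)c(F)c(-[c:4]2nc[cH:9][n:3][n:5]2)c(F)c1F` and the alkyne `[CH:7]#[C:8]C1CC1`. The triazine is a six-membered ring of three nitrogen atoms and three carbon atoms. C4 carries the pentafluorophenyl group and is bonded to N5, N5 is bonded to N3, and N3 is bonded to C9, which carries a hydrogen. Between C4 and C9, on the other side of the ring, lie one nitrogen and one carbon. In the alkyne, C7 is the terminal carbon with its hydrogen, and C8 carries the cyclopropyl group. C8-C7 is a triple bond in the alkyne and a bond of the new ring in the product. Comparing the two sides of the drawing, two bonds form, C4-C8 and C9-C7, and two break, C4-N5 and N3-C9. The new six-membered ring holds C4, C8, C7, C9 and the nitrogen and carbon kept from the triazine. N3 and N5 stay joined to each other and leave as dinitrogen.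

As drawn, from left to right, this step is a Diels-Alder reaction of a triazine or pyridazine with an alkyne in which dinitrogen leaves in the same kinetic step.

From the saddle point the path followed at this level leads down to the aromatic ring and dinitrogen and passes the bicyclic adduct's geometry without stopping at a minimum.

Here the level is B3LYP-D3(BJ)/def2-SVP in the gas phase, energies are told in electronic energy and a barrier is measured from the complex of the two partners, save where something else is named. The bond orders are of Wiberg's kind, in the IAO basis.

Where does the transition state lie? The transition state lies at 15% of the stretch of the path in which the bonds change. And how far have the bonds come there? Judged by how far the bond changes have come at the transition state, 20% on average (under 40% early, over 60% late), the transition state is early; the per cent of the stretch says where it lies on the way, which is another measure. Which of the two new bonds has come further at the transition state? At the transition state, C9-C7 is further along than C4-C8. How high is the transition state? The calculation gives a 25.8 kcal/mol barrier in electronic energy above the complex of the two partners at B3LYP-D3(BJ)/def2-SVP in the gas phase. Beside it stands a 29.9 kcal/mol barrier in electronic energy above the complex of the two partners at ωB97M-V/def2-TZVP//B3LYP-D3(BJ)/def2-SVP in the gas phase.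

Turning to C7 and C9, at 25% of the stretch of the path in which the bonds change, the electronic energy at B3LYP-D3(BJ)/def2-SVP in the gas phase is 19.8 kcal/mol above the complex of the two partners, with C4-C8 at 2.33 Å (bond order 0.39), C9-C7 at 1.67 Å (0.80), C4-N5 at 1.41 Å (1.14), N3-C9 at 1.45 Å (1.03).

Do the bonds change together or one after the other? Along the path C9-C7 changes before C4-C8. Along the path C4-N5 lags behind C4-C8, and along the path N3-C9 lags behind C4-C8. Along the path N3-C9 and C4-N5 change together. The path runs in two stages through a single transition state, with no minimum between them. At what point of the stretch is each bond half changed? C9-C7 is half changed at 22% of the stretch of the path in which the bonds change, and C4-C8 is half changed at 37% of that stretch. N3-C9 is half changed at 68% of that stretch, and C4-N5 is half changed at 69% of that stretch.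

For C4-N5 and N3-C9, at 74% of the stretch of the path in which the bonds change, the electronic energy at B3LYP-D3(BJ)/def2-SVP in the gas phase is 20.9 kcal/mol below the complex of the two partners, with C4-C8 at 1.49 Å (bond order 1.07), C9-C7 at 1.46 Å (1.14), C4-N5 at 1.79 Å (0.56), N3-C9 at 1.79 Å (0.56). The point at 74% of that stretch is not the path's end: its energy stands 75.0 kcal/mol above the minimum at the product end of the path. The full step has a reaction energy that comes to -95.9 kcal/mol in electronic energy between the minima at the two ends of the path at B3LYP-D3(BJ)/def2-SVP in the gas phase.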